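`[BH3-:7][NH3+:1].FC(F)(F)[C:9](c1ccoc1)=[O:6]>>[BH2:7][NH2:1].FC(F)(F)[C@H:9](c1ccoc1)[OH:6]`

`[BH3-:7][NH3+:1].COc1cccc([C:9](C(F)(F)F)=[O:6])c1>>[BH2:7][NH2:1].COc1cccc([C@@H:9](C(F)(F)F)[OH:6])c1`

One class holds both reactions shown: taken from left to right as drawn, either one is a transfer of two hydrogens from an amine borane to a carbonyl group.

The single change between the two structures is the group on C9. In the 3-furyl member that group is a five-membered ring holding one ring oxygen, with two ring bonds between that oxygen and the ring carbon joined to C9. In the 3-methoxyphenyl member it is a six-membered carbon ring with a methoxy group, and one ring carbon lies between the ring carbon bearing the methoxy group and the ring carbon joined to C9. In each member the left-hand side holds two molecules: an amine borane, with N1 joined to B7, H1 on N1 and H7 on B7, and a trifluoromethyl ketone, whose carbonyl group is C9-O6. The right-hand side holds an aminoborane and a secondary alcohol. The right-hand side has two bonds that the left-hand side lacks, H1-O6 and H7-C9, and H1-N1 and B7-H7 are gone. C9-O6 drops to a single bond. The formal charges drawn on N1 and B7 on the left are absent on the right. On both sides the changed group sits on C9 itself, one of the atoms whose bonds change.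

Right-hand side less left-hand side, taken between the separate, relaxed molecules of the two sides: that is either member's reaction energy; the four reaction energies are computed at B3LYP-D3(BJ)/def2-SVP for the gas phase; lower means further towards the negative; at 1.0 kcal/mol or less apart, two reaction energies are too close to call; structures are not part of the comparison: reactants and products are those of B3LYP-D3(BJ)/def2-SVP, and so are the harmonic frequencies; free energy is meant at 298.15 K, with each molecule as an ideal gas at 1 atm.

Taken in electronic energy, the reaction energy is -22.0 kcal/mol in the 3-furyl member's case and -23.2 kcal/mol in the 3-methoxyphenyl member's; the 3-methoxyphenyl member's reaction energy is the lower of the two, by 1.2 kcal/mol.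

In free energy the 3-furyl member shows a reaction energy of -20.5 kcal/mol, the 3-methoxyphenyl member one of -21.9 kcal/mol: the 3-methoxyphenyl member is lower in reaction energy by 1.4 kcal/mol.

The 3-methoxyphenyl member's reaction energy less the 3-furyl member's equals the energy of an exchange on paper, in which the 3-methoxyphenyl member's reaction runs forwards and the 3-furyl member's backwards.

Between electronic energy and free energy the shifts in reaction energy are +1.5 kcal/mol for the 3-furyl member, +1.3 kcal/mol for the 3-methoxyphenyl member; the difference reads -1.2 kcal/mol in electronic energy and -1.4 kcal/mol in free energy and so changes by 0.2 kcal/mol.

For 275 counted pairs from 255 reactions of the class, 0.4 kcal/mol is the median size of a difference's change, 2.0 kcal/mol that of a reaction energy's shift; in eight pairs out of ten the change is 0.8 kcal/mol or less; ranking is possible in electronic energy for 200 pairs: in free energy the ranking comes out the same in 186, opposite in none, too close to call in 14; this pair is one of the pairs counted for the class.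

In the case of one more pair from this class, take the difference in free energy to be its value in electronic energy: within 0.8 kcal/mol of that value eight times out of ten; the lower member stays the lower in 186 of 200 pairs that can be ranked; one reaction energy alone shifts by 2.0 kcal/mol in the median, at least double the 0.4 kcal/mol of a difference; the counts compare one setting with the other and give no verdict on the harmonic treatment.

The rule, applied to this pair, misses by 0.2 kcal/mol, within the 0.8 kcal/mol allowed; the 3-methoxyphenyl member stays the lower member, in electronic energy and in free energy.

How often such an estimate holds was counted on some computed cases of the class; for further cases it may hold less often.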